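`C[C:3](=O)[NH:5]/[C:8](O)=[CH:1]\O`

You have one bond to make and one to break here, C3-C1 and N5-C3, in this reaction: `C[C:3](=O)[NH:5]/[C:8](O)=[CH:1]\O>>[H]/[N:5]=[C:8](\O)[CH:1](O)[C:3](C)=O`. This step is classed by the bonds that change in it: a carbon-carbon bond forms, a carbon-nitrogen bond breaks, a carbon-nitrogen single bond becomes a double bond and a carbon-carbon double bond becomes a single bond; the other members are steps that start from one molecule, taken from two public data sets and computed anew, that share this pattern. The sorting looks at the changing bonds and at which of them share an atom, at nothing beyond in the molecule; the members hold up to 10 non-hydrogen atoms.

What are you looking at on the left? It is one molecule, an amide. C3 is the carbonyl carbon of an acetyl group, and it carries a methyl group and its oxygen. N5 carries one hydrogen and links C3 to C8. C8 bears a hydroxyl group and is double-bonded to C1, and C1 bears a hydroxyl group and a hydrogen, which makes this two-carbon end an enediol. Which atom takes up C3? It is C1, the carbon of the enediol with no bond to N5. C3-C1 forms and N5-C3 breaks, while N5-C8 rises to a double bond and C8-C1 drops to a single bond. At the saddle point, the reacting atoms C3, N5, C8 and C1 form a ring of four atoms. And what is new in the product? C1 is now a saturated carbon bearing the acetyl group, whose C3 is a ketone carbon, and N5 is an imine nitrogen with C8 as its only carbon partner.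

Both barriers count from the minimum at the reactant end of the path, at B3LYP-D3(BJ)/def2-SVP in the gas phase, with geometries and harmonic frequencies of that level; in this class one molecule passes through the saddle point. A barrier with zero-point energy is the electronic barrier plus the change in the energy that vibrations retain at absolute zero. This step's barrier: 43.5 kcal/mol in electronic energy, 42.2 kcal/mol with zero-point energy; the correction is -1.3 kcal/mol. 194 steps counted for the class: a median correction of -2.3 kcal/mol, four in five between -3.1 kcal/mol and -1.6 kcal/mol; this step's correction lies over that range. For a further step of the class: its electronic barrier less 2.3 kcal/mol, margin 0.8 kcal/mol: enough in at least four of five counted steps. Here: 41.2 kcal/mol with the median correction, 42.2 kcal/mol by the calculation: 1.0 kcal/mol apart, outside the margin.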